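Fluorinated groups stand on or near the reacting carbons in this step: `FC(F)[CH2:4][OH:9].C/[N:3]=[CH:6]/CC(F)(F)F>>FC(F)[CH:4]=[O:9].C[NH:3][CH2:6]CC(F)(F)F`. In the alcohol, C4 carries a difluoromethyl group, H4 and the hydroxyl oxygen O9, and O9 carries H9. In the imine, C6 is double-bonded to N3 and carries a methylene group, which bears the trifluoromethyl group; N3 carries a methyl group. As drawn, the bonds H4-C4 and O9-H9 break, while H4-C6 and H9-N3 form. C4-O9 rises to a double bond and C6-N3 drops to a single bond. The step drawn here, read from left to right, is an uncatalysed transfer of two hydrogens from an alcohol to an imine.

From the structures one would expect the passage of H4 to carry the cost of the step. The forecaster reasoned that H4 would travel as a hydride between two carbons polarised too weakly to stabilise it. It reasoned that no metal or acid would be there to lower the electronic cost. The forecaster judged that the difluoromethyl group would make C4 hold its hydrogen more tightly, and that the trifluoromethyl group would offer only a mild pull at C6. For the overall energy, the forecaster reasoned that reducing a carbon-nitrogen double bond should be more rewarding than reducing a carbon-oxygen double bond. It expected the difluoromethyl group on the aldehyde carbon to pull that balance back toward zero, leaving a net release of energy.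

In what follows, the level is ωB97M-V/def2-TZVP//B3LYP-D3(BJ)/def2-SVP in the gas phase, the energies are given in electronic energy and a barrier is counted from the separated molecules, unless something else is named. The calculation finds a 29.9 kcal/mol barrier in electronic energy above the separated molecules at ωB97M-V/def2-TZVP//B3LYP-D3(BJ)/def2-SVP in the gas phase. The blind forecast of 37.0 kcal/mol for the barrier in electronic energy above the separated molecules at ωB97M-V/def2-TZVP//B3LYP-D3(BJ)/def2-SVP in the gas phase was 7.1 kcal/mol too high.

The reactant end of the path holds a complex of the two partners, which gives the count a second starting point. The same saddle point carries a 39.6 kcal/mol barrier in electronic energy above the complex of the two partners at ωB97M-V/def2-TZVP//B3LYP-D3(BJ)/def2-SVP in the gas phase. The gap between the two zeros has a value of its own at the level of the geometries. Counted from the complex of the two partners the barrier in electronic energy at B3LYP-D3(BJ)/def2-SVP in the gas phase is 15.4 kcal/mol higher than counted from the separated molecules. Keep basis-set superposition in mind: with a double-zeta basis, partners that sit close use each other's basis functions, so the complex and the saddle point both come out a few kcal/mol too low relative to the separated molecules.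

The level of theory is the next thing to vary, with the structures left in place. Level after level on the same structures (the saddle point and the minima on both sides, from B3LYP-D3(BJ)/def2-SVP), the barrier in electronic energy above the separated molecules in the gas phase reads 18.1 kcal/mol at B3LYP-D3(BJ)/def2-SVP, 22.9 kcal/mol at PBE0-D3(BJ)/def2-TZVP, 27.1 kcal/mol at ωB97X-D/6-311+G(d,p) and 29.9 kcal/mol at ωB97M-V/def2-TZVP. The first entry in that series serves as the reference for two shifts. Set against B3LYP-D3(BJ)/def2-SVP, PBE0-D3(BJ)/def2-TZVP//B3LYP-D3(BJ)/def2-SVP raises the barrier, counted from the separated molecules, by 4.8 kcal/mol; both barriers are in electronic energy in the gas phase. Set against B3LYP-D3(BJ)/def2-SVP, ωB97X-D/6-311+G(d,p)//B3LYP-D3(BJ)/def2-SVP raises the barrier, counted from the separated molecules, by 9.0 kcal/mol; both barriers are in electronic energy in the gas phase.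

What remains is where the step leads. The path ends with a reaction energy that comes to 11.8 kcal/mol in electronic energy between the minima at the two ends of the path at ωB97M-V/def2-TZVP//B3LYP-D3(BJ)/def2-SVP in the gas phase. The path also shows a reaction energy that comes to 11.7 kcal/mol in electronic energy between the minima at the two ends of the path at B3LYP-D3(BJ)/def2-SVP in the gas phase. The exchange shows a reaction energy that comes to 2.9 kcal/mol in electronic energy between the separate, relaxed molecules of the two sides at ωB97M-V/def2-TZVP//B3LYP-D3(BJ)/def2-SVP in the gas phase. The blind forecast of -2.0 kcal/mol for the reaction energy in electronic energy between the separate, relaxed molecules of the two sides at ωB97M-V/def2-TZVP//B3LYP-D3(BJ)/def2-SVP in the gas phase was 4.9 kcal/mol too low.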